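What do the drawn structures say before any energy is asked for? The diene `CO[C:2]([CH:4]=[CH2:5])=[CH2:7]` carries a methoxy group on C2, an inner carbon of its four-carbon chain; its ends C5 and C7 are plain methylene groups. The partner `O=C/[CH:8]=[CH:9]/Cl` has an aldehyde group on C8 and a chlorine atom on C9, trans across the double bond. The product `CO[C:2]1=[CH:4][CH2:5][C@@H:8](C=O)[C@H:9](Cl)[CH2:7]1` is a six-membered ring in which the aldehyde-bearing carbon C8 is joined to C5 and the chlorine-bearing C9 to C7.

Which bonds must change for that? C5-C8 forms and C7-C9 forms. C5-C4 drops to a single bond, C2-C7 drops to a single bond, and C8-C9 drops to a single bond. C4-C2 rises to a double bond, which leaves the methoxy group on an alkene carbon of the product. At the saddle point the reacting atoms form a ring of six atoms, with the diene s-cis and the approach endo.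

A sceptic's next question is how high this saddle point lies, and that question is empty until its terms are fixed. Here the level is B3LYP-D3(BJ)/def2-SVP in the gas phase and the energies are given in electronic energy, unless something else is named; a barrier is counted from the separated molecules. The saddle point and the minima on both sides were optimised at that level; every other level named below is a single point on those same structures.

How much of a barrier belongs to the step, and how much to the level chosen? Take the shifts one at a time, starting with the change of basis set alone. In the calculation, going from B3LYP-D3(BJ)/def2-SVP to B3LYP-D3(BJ)/6-31G(d)//B3LYP-D3(BJ)/def2-SVP, in electronic energy in the gas phase, moves the barrier, counted from the separated molecules, by 0.2 kcal/mol, which counts as about the same. What happens at the level whose name lacks the dispersion term? There, going from B3LYP-D3(BJ)/def2-SVP to B3LYP/6-31G(d)//B3LYP-D3(BJ)/def2-SVP, in electronic energy in the gas phase, raises the barrier, counted from the separated molecules, by 10.2 kcal/mol. Next comes a differently named functional with the original basis set: going from B3LYP-D3(BJ)/def2-SVP to PBE0-D3(BJ)/def2-SVP//B3LYP-D3(BJ)/def2-SVP, in electronic energy in the gas phase, moves the barrier, counted from the separated molecules, by 0.9 kcal/mol, which counts as about the same. The remaining level differs in both parts of its name, and going from B3LYP-D3(BJ)/def2-SVP to ωB97X-D/6-311+G(d,p)//B3LYP-D3(BJ)/def2-SVP, in electronic energy in the gas phase, raises the barrier, counted from the separated molecules, by 7.1 kcal/mol.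

What, then, are the barriers themselves? The geometry's own level yields a 7.2 kcal/mol barrier in electronic energy above the separated molecules at B3LYP-D3(BJ)/def2-SVP in the gas phase. The first single point returns a 6.9 kcal/mol barrier in electronic energy above the separated molecules at B3LYP-D3(BJ)/6-31G(d)//B3LYP-D3(BJ)/def2-SVP in the gas phase. The second comes out as a 17.4 kcal/mol barrier in electronic energy above the separated molecules at B3LYP/6-31G(d)//B3LYP-D3(BJ)/def2-SVP in the gas phase. The third amounts to a 6.3 kcal/mol barrier in electronic energy above the separated molecules at PBE0-D3(BJ)/def2-SVP//B3LYP-D3(BJ)/def2-SVP in the gas phase. The fourth stands at a 14.3 kcal/mol barrier in electronic energy above the separated molecules at ωB97X-D/6-311+G(d,p)//B3LYP-D3(BJ)/def2-SVP in the gas phase.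

And what does closing the ring return in energy? The geometry's own level has a -45.6 kcal/mol reaction energy in electronic energy between the separate, relaxed molecules of the two sides at B3LYP-D3(BJ)/def2-SVP in the gas phase. With the other basis set there is a -45.7 kcal/mol reaction energy in electronic energy between the separate, relaxed molecules of the two sides at B3LYP-D3(BJ)/6-31G(d)//B3LYP-D3(BJ)/def2-SVP in the gas phase. The computed value next in the order is a -37.6 kcal/mol reaction energy in electronic energy between the separate, relaxed molecules of the two sides at B3LYP/6-31G(d)//B3LYP-D3(BJ)/def2-SVP in the gas phase. Then comes a -55.6 kcal/mol reaction energy in electronic energy between the separate, relaxed molecules of the two sides at PBE0-D3(BJ)/def2-SVP//B3LYP-D3(BJ)/def2-SVP in the gas phase. The list closes with a -47.8 kcal/mol reaction energy in electronic energy between the separate, relaxed molecules of the two sides at ωB97X-D/6-311+G(d,p)//B3LYP-D3(BJ)/def2-SVP in the gas phase.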